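Two molecules meet here, `C1C[C:6](=[CH2:9])[C:4]1=[CH2:2]` and `C/[N:8]=[CH:1]/c1ccoc1`. In the first, C2 and C9 are bare methylene ends with no substituent. C2 is double-bonded to C4 and C9 to C6, and C4 and C6 are bonded to each other inside a four-membered ring. The two remaining ring atoms are methylene groups. This molecule is a diene with both ends open. In the second molecule, C1 and N8 share a double bond. C1 carries one hydrogen and a furan ring, attached at a ring carbon that is not bonded to the ring oxygen. N8 carries a methyl group, drawn on the opposite side of the double bond from the furan ring.

Which bonds must change? Drawn as a whole, the reaction is `C1C[C:6](=[CH2:9])[C:4]1=[CH2:2].C/[N:8]=[CH:1]/c1ccoc1>>C[N:8]1[CH2:9][C:6]2=[C:4](CC2)[CH2:2][C@H:1]1c1ccoc1`. Two bonds form: C2-C1 and C9-N8. C4-C6 rises to a double bond. C2-C4 drops to a single bond, C6-C9 drops to a single bond, and C1-N8 drops to a single bond. A new six-membered ring closes through N8, C9, C6, C4, C2 and C1, and the four-membered ring stays. The product is `C[N:8]1[CH2:9][C:6]2=[C:4](CC2)[CH2:2][C@H:1]1c1ccoc1`, with the furan ring on C1 and the methyl group on N8, neighbours in the new ring.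

Where, then, is the fork? Both paths form these same two bonds and reach the same product. They go by two names, endo and exo, and at each transition state the reacting atoms form a ring of six atoms.

What would separate the two paths? The forecaster reasoned that the contest would lie between a flat furan ring and a small methyl group. The forecaster thought that the furan ring should gain attractive overlap with the diene carbons on the endo path. It reasoned that the methyl group would offer only weak contacts. The forecaster expected that the endo path would have the lower barrier by a small margin.

Here the level is ωB97M-V/def2-TZVP//B3LYP-D3(BJ)/def2-SVP in the gas phase, energies are told in electronic energy and a barrier is measured from the separated molecules, save where something else is named. The blind forecast that the endo path would have the lower barrier does not hold: the barrier in electronic energy above the separated molecules at ωB97M-V/def2-TZVP//B3LYP-D3(BJ)/def2-SVP in the gas phase on the endo path, 26.6 kcal/mol, is higher than that on the exo path, 23.7 kcal/mol. As to the margin, the blind forecast of 1.2 kcal/mol for the gap by which the endo path would lie below the other, both barriers taken in electronic energy above the separated molecules at ωB97M-V/def2-TZVP//B3LYP-D3(BJ)/def2-SVP in the gas phase, came out 4.1 kcal/mol too large.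

Now to the transition states themselves. Bond orders are Wiberg bond orders in the IAO basis, at B3LYP-D3(BJ)/def2-SVP. The exo saddle point shows C2-C1 at 2.85 Å and C9-N8 at 1.79 Å at the exo transition state. In bond order, C2-C1 stands at 16% of its change in bond order, and C9-N8 stands at 59% of its change in bond order. C9-N8 is further along than C2-C1 at the exo transition state, and the exo transition state is early.

The endo saddle point shows C2-C1 at 2.49 Å and C9-N8 at 1.84 Å at the endo transition state. In bond order, C2-C1 stands at 26% of its change in bond order, and C9-N8 stands at 58% of its change in bond order. C9-N8 is further along than C2-C1 at the endo transition state, and the endo transition state is central.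

Now the two paths side by side. The exo path is favoured over the endo path, of the paths computed: the barrier in electronic energy above the separated molecules at ωB97M-V/def2-TZVP//B3LYP-D3(BJ)/def2-SVP in the gas phase of the endo path lies 2.9 kcal/mol above that of the exo path. A second pair of barriers comes from the geometry optimisations themselves: the barrier in electronic energy above the separated molecules at B3LYP-D3(BJ)/def2-SVP in the gas phase on the endo path, 19.6 kcal/mol, is higher than that on the exo path, 15.6 kcal/mol.

What sets the two transition states apart? Start with the share of change made at the new bonds: the share of its change in bond order that C2-C1 has made at the exo transition state, 16%, is smaller than that at the endo transition state, 26%. At the other new bond, the share of its change in bond order that C9-N8 has made at the exo transition state, 59%, and that at the endo transition state, 58%, are about the same. For the length of C9-N8, C9-N8 at the exo transition state, 1.79 Å, is shorter than that bond at the endo transition state, 1.84 Å. For the length of C2-C1, C2-C1 at the endo transition state, 2.49 Å, is shorter than that bond at the exo transition state, 2.85 Å.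

Does the C2-C1 distance at the transition state go along with the barrier here?

In this pair the lower barrier in electronic energy above the separated molecules at ωB97M-V/def2-TZVP//B3LYP-D3(BJ)/def2-SVP in the gas phase goes with the longer C2-C1 distance at the transition state.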